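Let us put the step on the board: `C[C@@]1(CO)C[C@H:1]2[CH:3]=[N:8][C@@H:7]1[N:4]=[N:9]2>>C[C@@]1(CO)C[CH:1]=[CH:3][N:8]=[CH:7]1.[N:9]#[N:4]`.

The forecaster pictured a bridged bicycle that would throw off dinitrogen in a single concerted event. We can read that frame straight off the drawing. C1 and C7 are the two bridgeheads, and three bridges of two atoms each run between them. One bridge is N9 and N4, joined by a double bond. Another is C3 and N8, also joined by a double bond, with C3 on C1 and N8 on C7. The third is a methylene carbon on C1 and then a quaternary carbon on C7, and that quaternary carbon bears a methyl group and a hydroxymethyl group. Any two bridges close a ring of six atoms with the bridgeheads.

The step drawn here, read from left to right, is a retro-Diels-Alder loss of dinitrogen from the bicyclic adduct of an azine and an alkene.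

To the right of the arrow we have dinitrogen and a six-membered ring that holds N8. To get there, C1-N9 breaks and N4-C7 breaks. C1-C3 rises to a double bond, C7-N8 rises to a double bond, and N8-C3 drops to a single bond. N9-N4 ends as the triple bond of dinitrogen.

How high should the climb be? The forecaster reasoned that the strong triple bond of free dinitrogen would give a large driving force. It argued that the release of a small gas molecule would lower the free energy barrier further. The forecaster reasoned that the quaternary carbon would keep the new ring from being fully unsaturated. It expected a barrier below that of a simple saturated bicyclic azo compound, and it expected one above those of cases where the new ring would become fully unsaturated.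

What about the two breaking bonds? The forecaster argued that they would differ. It expected N4-C7 to stretch further than C1-N9 at the transition state, because the growing double bond from N8 to C7 should help C7 early on the path. It pictured C1 with only carbon beside it and with no such help. It expected both bonds to stretch appreciably, and it pictured the nitrogen pair already shortening toward a triple bond. The forecaster judged that the exothermic drive and the need to stretch both bonds would balance, and it concluded that the transition state would be central.

Now we turn to the calculation, and a convention goes on the board ahead of any energy. Unless something else is named, an energy here is a free energy (low modes after Grimme, 1 atm) at B3LYP-D3(BJ)/def2-TZVP on geometries from B3LYP-D3(BJ)/def2-SVP in the gas phase, and a barrier is counted from the reactant at its lowest located minimum.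

We begin with the overall step, where the calculation gives a reaction energy of -51.3 kcal/mol in free energy (low modes after Grimme, 1 atm) between the separate, relaxed molecules of the two sides at B3LYP-D3(BJ)/def2-TZVP//B3LYP-D3(BJ)/def2-SVP in the gas phase.

We now ask how high the climb is. With the saddle point and the minima on both sides kept as optimised at B3LYP-D3(BJ)/def2-SVP, the barrier in free energy (low modes after Grimme, 1 atm) above the reactant at its lowest located minimum in the gas phase comes to 8.2 kcal/mol at B3LYP-D3(BJ)/def2-SVP, 7.1 kcal/mol at B3LYP/6-31G(d), 12.0 kcal/mol at PBE0-D3(BJ)/def2-SVP, 9.8 kcal/mol at PBE0-D3(BJ)/def2-TZVP and 5.5 kcal/mol at B3LYP-D3(BJ)/def2-TZVP. The blind forecast of 27.0 kcal/mol for the barrier in free energy (low modes after Grimme, 1 atm) above the reactant at its lowest located minimum at B3LYP-D3(BJ)/def2-TZVP//B3LYP-D3(BJ)/def2-SVP in the gas phase was 21.5 kcal/mol too high.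

We can also surround the molecule with a continuum. Going from the gas phase to the SMD (solvation model based on density) continuum model of acetonitrile at B3LYP-D3(BJ)/def2-SVP, in electronic energy, moves the barrier, counted from the reactant at its lowest located minimum, by 0.7 kcal/mol, which counts as about the same. As for the shape of the path, the path runs in one stage.

Now the geometry. We begin with the resting bonds: C1-N9 at 1.51 Å at the reactant end of the path and N4-C7 at 1.51 Å.

The computed structure at the top of the climb comes next. It has C1-N9 at 1.86 Å at the transition state. The forecast of 2.05 Å for C1-N9 was 0.19 Å too long. On the other bridgehead we find N4-C7 at 1.79 Å. The forecast of 2.25 Å for N4-C7 was 0.46 Å too long. N4-C7 at the transition state, 1.79 Å, is shorter than C1-N9, 1.86 Å. The forecast that N4-C7 would stretch further than C1-N9 does not hold.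

One further convention goes on the board before we count electrons in bonds. The bond orders are of Wiberg's kind, in the IAO basis and the charges are IAO charges, at B3LYP-D3(BJ)/def2-SVP.

For the two breaking bonds the calculation has a bond order of 0.55 for C1-N9 at the transition state and a bond order of 0.59 for N4-C7. The departing nitrogen pair carries a bond order of 2.34 for N9-N4. Around the ring we read a bond order of 1.26 for C1-C3, a bond order of 1.27 for C7-N8 and a bond order of 1.57 for N8-C3.

The pair of breaking bonds carries a synchronicity of 0.95 at the transition state. C1-N9 has made 41% of its change in bond order at the transition state, and N4-C7 has made 37% of its change in bond order. C1-N9 and N4-C7 are about equally far along at the transition state. On average the two breaking bonds stand at 39% of their change in bond order at the transition state. The blind forecast that the transition state would be central does not hold: the transition state is early.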